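The forecaster thought first of a hydrogen shifting from nitrogen to carbon while a carbon-carbon bond closes around a ring of reacting atoms. The structures as drawn allow that reading. In `C[C:7](C)=[CH:8]N.[NH2:4][N:2]=[CH2:1]>>[H]/[N:4]=[N:2]/[CH2:1][C:7](C)(C)[CH2:8]N` the bond C7-C1 forms, C8-H4 forms, and N4-H4 breaks. The amino group stands on C8, and the two methyl groups stand on C7.

Which molecule is which? In the names used from here on, partner A is `[CH2:1]=[N:2][NH2:4]`, which bears C1, N2, H4 and N4, and partner B is `C[C:7](C)=[CH:8]N`, which bears C7 and C8.

How would the two new bonds share the work? The forecaster reasoned that the amino group on C8 should make C7 the nucleophilic carbon of the double bond. It reasoned that C1 would be the electrophilic carbon to receive it. The forecaster pictured positive character gathering on C8 once C7 began to bind, and it expected the amino group to steady that centre. It expected the carbon-carbon contact to be moderately short at the saddle point, while H4 should still sit mostly on N4. The forecaster thought that the two methyl groups on C7 would stretch the new carbon-carbon bond somewhat and would add to the barrier.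

How high should the barrier be, and where on the path should the saddle point lie? The forecaster judged both molecules to be rich in electrons, so it expected no strong pairing of the two to ease the climb. It reasoned that the reaction would lean on the electrophilic character of C1 and on the making of the nitrogen-nitrogen double bond. The forecaster concluded that the saddle point should lie about midway between the two ends of the path.

Now the calculation, geometry before energy. The reacting atoms form a ring of six atoms at the saddle point, and along the path the bonds change in one stage.

Where does the hydrogen stand? The optimised saddle point has C8-H4 at 1.55 Å at the transition state. The forecast of 1.60 Å for C8-H4 came out 0.05 Å too long, which counts as a hit. The bond that gives the hydrogen up starts with N4-H4 at 1.02 Å at the reactant end of the path, and the saddle point shows N4-H4 at 1.16 Å at the transition state.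

What of the carbon-carbon contact? The same structure has C7-C1 at 1.88 Å. On this distance, the forecast of 2.10 Å for C7-C1 came out 0.22 Å too long. When the bond is complete the path arrives at C7-C1 at 1.54 Å at the product end of the path.

How far have the bonds come in terms of bond order? A word on the measure is needed: the bond orders are of Wiberg's kind, in the IAO basis and the charges are IAO charges, at B3LYP-D3(BJ)/def2-SVP. By that measure C7-C1 has made 62% of its change in bond order at the transition state, and C8-H4 has made 29% of its change in bond order. For the bond to nitrogen, N4-H4 has made 30% of its change in bond order. The calculation also finds that on average the three forming and breaking bonds stand at 40% of their change in bond order. As to the place of the saddle point on the path, the blind forecast that the transition state would be central holds: this is a central transition state.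

What does the product end offer? The energies need their convention: barriers are counted from the complex of the two partners; unless something else is named they are given in electronic energy, in the gas phase, at ωB97M-V/def2-TZVP//B3LYP-D3(BJ)/def2-SVP. The computed path ends with a reaction energy of -9.7 kcal/mol in electronic energy between the minima at the two ends of the path at ωB97M-V/def2-TZVP//B3LYP-D3(BJ)/def2-SVP in the gas phase.

How high is the climb? The geometry level itself yields a barrier of 38.9 kcal/mol in electronic energy above the complex of the two partners at B3LYP-D3(BJ)/def2-SVP in the gas phase. A second functional on the same geometries returns a barrier of 40.6 kcal/mol in electronic energy above the complex of the two partners at M06-2X/def2-TZVP//B3LYP-D3(BJ)/def2-SVP in the gas phase. The reference value of this text is a barrier of 41.4 kcal/mol in electronic energy above the complex of the two partners at ωB97M-V/def2-TZVP//B3LYP-D3(BJ)/def2-SVP in the gas phase. Against that value, the blind forecast of 30.0 kcal/mol for the barrier in electronic energy above the complex of the two partners at ωB97M-V/def2-TZVP//B3LYP-D3(BJ)/def2-SVP in the gas phase came out 11.4 kcal/mol too low.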